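In `O=[C:7]1[CH2:5][C:8](c2ncco2)=[C:3](c2ccccc2)[CH2:1][O:9]1>>O=[C:7]=[O:9].c1ccc([C:3]([C:8](c2ncco2)=[CH2:5])=[CH2:1])cc1`, the bonds that have to break are C5-C7 and C1-O9, and no bond forms between atoms that were apart in the reactant. The step drawn here, read from left to right, is a retro-hetero-Diels-Alder loss of carbon dioxide from a 3,6-dihydro-2-pyranone to a diene. The reactant `O=[C:7]1[CH2:5][C:8](c2ncco2)=[C:3](c2ccccc2)[CH2:1][O:9]1` is a six-membered ring ester whose ring runs C7, C5, C8, C3, C1, O9 and back to C7. C7 is the carbonyl carbon: it bears a doubly bonded oxygen outside the ring, a single bond to the ring oxygen O9 and a single bond to C5. C5 and C1 are methylene carbons, each with two hydrogens; C5 stands between C7 and C8, and C1 stands between C3 and O9. The one carbon-carbon double bond of the ring joins C8 and C3. C8 carries an oxazole ring, attached through the carbon that lies between the oxygen and the nitrogen of that second ring, and C3 carries a phenyl group. C7 departs with both its oxygens as `O=[C:7]=[O:9]`, and O9-C7 rises to a double bond. The four carbons left behind make up `[CH2:1]=[C:3]([C:8](=[CH2:5])c1ncco1)c1ccccc1`: C5-C8 rises to a double bond, C3-C1 rises to a double bond, and C8-C3 drops to a single bond. C5 and C1 are the methylene ends of this diene, and C8 and C3 are its two inner carbons. The barriers told here are electronic energies, all at B3LYP-D3(BJ)/def2-SVP; the structures are the gas-phase ones throughout, and a solvent model is laid on them in single-point calculations; barriers are heights above the reactant at its lowest located minimum. This step has a barrier of 39.0 kcal/mol in a conductor-like polarizable continuum model of acetonitrile and one of 40.0 kcal/mol in the SMD (solvation model based on density) continuum model of acetonitrile: the change of model shifts the barrier by +1.0 kcal/mol. Taking the 493 counted steps of the class together, eight of ten shifts lie from +0.3 kcal/mol to +1.1 kcal/mol, around a median of +0.7 kcal/mol; this step is one of the counted; it lies within that span. Where a further step of this class comes in, add 0.7 kcal/mol to its barrier in the conductor-like model of acetonitrile to estimate the one in the SMD model of acetonitrile, the margin being 0.4 kcal/mol (so far does the span reach from its median); what the margin covers is the shift's spread among the counted steps, not a model's error; at 0.4 kcal/mol the margin is over half of the median's 0.7 kcal/mol: the rule says which way the barrier shifts rather than how far. Taking this step as the case, 39.0 kcal/mol plus 0.7 kcal/mol is 39.7 kcal/mol; the calculation in the SMD model of acetonitrile gives 40.0 kcal/mol, a distance of 0.3 kcal/mol, inside the margin; with nothing added the gap would be 1.0 kcal/mol.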